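Here is today's step, and I want you to read the groups at its reacting atoms straight off the drawing: `[H]/N=C/[C:1](N)([C-:6]=[NH2+:9])[C:3](C)=O>>[H]/N=C/[C:1](N)=[C:6](\[C:3](C)=O)[NH2:9]`. Sorted by what happens to the bonds, this step stands with steps that start from one molecule, from a public data set, recomputed at one level, in which likewise a carbon-carbon bond forms, a carbon-carbon bond breaks, a carbon-carbon single bond becomes a double bond and a carbon-nitrogen double bond becomes a single bond. The sorting looks at the changing bonds and at which of them share an atom, at nothing beyond in the molecule; the members hold up to 9 non-hydrogen atoms.

What do you see at C1? It is a carbon with four neighbours: an amino group, an imine group attached through its carbon, and the two reacting carbons C6 and C3. And C3? It is the carbonyl carbon of an acetyl group, bearing its oxygen and a methyl group, and it is bonded to C1. Now look at C6. It has two neighbours, C1 and N9, and it carries a formal negative charge. N9 is doubly bonded to C6, bears two hydrogens and carries a formal positive charge.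

What has to change? The C3-C1 bond breaks and the C6-C3 bond forms. C6-N9 drops to a single bond, and C6-C1 rises to a double bond. What do the reacting atoms make at the saddle point? C1, C6 and C3 form a ring of three atoms there, and N9 lies outside it. And what is new in the product? C1 and C6 now share a double bond, C6 bears the acetyl group and N9 is an amino group, with both formal charges gone.

One level throughout, B3LYP-D3(BJ)/def2-SVP, gas phase, geometries and harmonic frequencies included; in this class one molecule passes through the saddle point; each barrier is taken from the minimum at the reactant end of the path. The zero-point energy is the vibrational energy left at absolute zero; the saddle point's share less the starting point's is added to the electronic barrier. -1.0 kcal/mol: that is the correction of this step, whose barrier is 15.6 kcal/mol in electronic energy and 14.6 kcal/mol with zero-point energy. Among 114 steps of this class the correction runs from -2.2 kcal/mol to -1.3 kcal/mol in four cases of five, with -1.7 kcal/mol as its median; the step told here lies over that range. To estimate a further step of this class, take 1.7 kcal/mol off its electronic barrier and expect to be within 0.5 kcal/mol, as for at least four in five counted steps. On this step the rule predicts 13.9 kcal/mol, the calculation finds 14.6 kcal/mol, 0.7 kcal/mol away, outside the margin.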